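Exam question: follow the step `COC(=O)[N:9]=[N+:4]=[N-:2].CC(=O)N(C)[CH:1]=[CH2:7]>>COC(=O)[N:9]1[N:4]=[N:2][C@H:1](N(C)C(C)=O)[CH2:7]1` from the reactant end to the product end, and state where its transition state lies and how high its barrier stands.

Five atoms make up the ring in which the bonds change: N9, N4 and N2 of the azide `COC(=O)[N:9]=[N+:4]=[N-:2]`, and C1 and C7 of the alkene `[CH2:7]=[CH:1]N(C)C(C)=O`. In the azide the three nitrogens stand in a chain. N9 carries the methoxycarbonyl group, N4 in the middle bears the formal positive charge, and N2 at the free end bears the formal negative charge. In the alkene, C1 carries the nitrogen of the amide group and C7 is the methylene end.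

Each end of the azide chain ends up bonded to one carbon of the alkene. Two bonds form: N9-C7 and N2-C1. N9-N4 drops to a single bond, and C7-C1 drops to a single bond. The product `COC(=O)[N:9]1[CH2:7][C@@H:1](N(C)C(C)=O)[N:2]=[N:4]1` has a five-membered ring, which runs N9, N4, N2, C1, C7 and back to N9. N9 keeps the methoxycarbonyl group, C1 keeps the amide nitrogen and is a stereocentre as drawn, and the formal charges on N4 and N2 are gone. The methoxycarbonyl and amide groups stay outside the ring.

As drawn, from left to right, this step is a 1,3-dipolar cycloaddition of an azide to an alkene.

Two conventions apply to the numbers that come. By bond order is meant the Wiberg bond order in the IAO basis. Energies are given in electronic energy at B3LYP-D3(BJ)/def2-SVP in the gas phase, unless something else is named, and a barrier is counted from the complex of the two partners.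

The atoms to keep in view are N9 and C7 on one side of the ring, and N2 and C1 on the other. 1% of the way along the stretch of the path in which the bonds change the electronic energy at B3LYP-D3(BJ)/def2-SVP in the gas phase lies 15.0 kcal/mol above the complex of the two partners; N9-C7 measures 2.49 Å (bond order 0.06), N2-C1 measures 2.66 Å (0.04).

The path runs in one stage. Where does the transition state lie? The transition state lies at 43% of the stretch of the path in which the bonds change. How high does it stand? The calculation gives a barrier of 25.1 kcal/mol in electronic energy above the complex of the two partners at B3LYP-D3(BJ)/def2-SVP in the gas phase. Alongside it stands a barrier of 28.9 kcal/mol in electronic energy above the complex of the two partners at ωB97M-V/def2-TZVP//B3LYP-D3(BJ)/def2-SVP in the gas phase. How far have the bond changes come there? Judged by how far the bond changes have come at the transition state, 36% on average (under 40% early, over 60% late), the transition state is early; the per cent of the stretch says where it lies on the way, which is another measure.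

The same two new bonds, N9-C7 and N2-C1, are the ones to look at next. 76% of the way along the stretch of the path in which the bonds change the electronic energy at B3LYP-D3(BJ)/def2-SVP in the gas phase lies 10.0 kcal/mol above the complex of the two partners; N9-C7 measures 1.71 Å (bond order 0.79), N2-C1 measures 1.90 Å (0.69).

The point at 76% of that stretch is not the path's end: its energy stands 25.7 kcal/mol above the minimum at the product end of the path. The step has a -15.7 kcal/mol reaction energy in electronic energy between the minima at the two ends of the path at B3LYP-D3(BJ)/def2-SVP in the gas phase.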